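`C[C:3]1=[CH:1][CH2:10][S:4](=O)(=O)[CH2:2][CH:6]=[C:7]1C(F)F>>C/[C:3]([CH:1]=[CH2:10])=[C:7](\C(F)F)[CH:6]=[CH2:2].O=[S:4]=O`

`C[C:3]1=[CH:1][CH2:10][S:4](=O)(=O)[CH2:2][CH:6]=[C:7]1C>>C/[C:3]([CH:1]=[CH2:10])=[C:7](\C)[CH:6]=[CH2:2].O=[S:4]=O`

The two reactions shown share their class: either one, taken from left to right as drawn, is a cheletropic loss of sulfur dioxide from a 2,7-dihydrothiepine 1,1-dioxide to a hexa-1,3,5-triene whose middle double bond is cis along the chain.

The two reactions differ at one position: C7 carries a difluoromethyl group in the difluoromethyl member and a methyl group in the methyl member. The left-hand side of each reaction holds one molecule, a seven-membered ring of C3, C1, C10, S4, C2, C6 and C7, in which S4 bears two oxygen atoms and is bonded to the methylene carbons C10 and C2. The right-hand side holds two molecules: sulfur dioxide, which contains S4, and an open chain of six carbons running C10, C1, C3, C7, C6, C2. C10-S4 and C2-S4 are gone from the right-hand side. C10-C1, C3-C7 and C6-C2, single bonds on the left, are double bonds on the right; C1-C3 and C7-C6, double bonds on the left, are single bonds on the right. The changed group is bonded to C7 on both sides, and C7 is an atom whose bonds change. On the left-hand side, C7 stands two bonds from C2 and three from S4.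

Reactants and products keep the structures optimised at B3LYP-D3(BJ)/def2-SVP, where their harmonic frequencies are computed as well; only the kind of energy changes; level and medium stay B3LYP-D3(BJ)/def2-SVP and the gas phase; both reaction energies are defined alike: the difference between the separate, relaxed molecules of the two sides, with the left-hand side subtracted; two reaction energies within 1.0 kcal/mol of each other are too close to call; otherwise the more negative one is named as the lower; the conditions behind a free energy are an ideal gas at 1 atm for each molecule, and 298.15 K; one molecule ends as two in both reactions: translation and rotation are gained at the cost of vibration, a gain of entropy that the free energy counts and the electronic energy does not.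

The difluoromethyl member has a reaction energy of 18.0 kcal/mol in electronic energy, the methyl member one of 16.4 kcal/mol, so that the methyl member lies 1.6 kcal/mol lower.

In free energy, -0.3 kcal/mol is computed as the reaction energy of the difluoromethyl member, -1.5 kcal/mol as that of the methyl member: a difference of 1.2 kcal/mol, and the methyl member lies lower.

The difference, the methyl member's reaction energy less the difluoromethyl member's, is what a formal exchange would cost or give: the methyl member's reaction forwards together with the difluoromethyl member's backwards.

Between electronic energy and free energy the shifts in reaction energy are -18.3 kcal/mol for the difluoromethyl member, -17.9 kcal/mol for the methyl member; the difference reads -1.6 kcal/mol in electronic energy and -1.2 kcal/mol in free energy and so changes by 0.4 kcal/mol.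

For this class the count runs over 128 pairs, which draw on 92 reactions: one reaction energy shifts by 17.9 kcal/mol and a pair's difference by 0.3 kcal/mol (median sizes); in eight pairs out of ten the difference changes by 0.7 kcal/mol at most; of 82 pairs with a lower member in electronic energy, that member is still the lower in free energy in 75, the other one in none, and the call is too close in 7; this pair is one of the pairs counted for the class.

For one more pair from the class, the difference in electronic energy serves as the estimate in free energy, to within 0.7 kcal/mol eight times out of ten; of the 82 ranked pairs the ranking survives in 75; one reaction energy alone shifts by 17.9 kcal/mol in the median, at least double the 0.3 kcal/mol of a difference; what is measured is the change of the kind of energy, not the error of the harmonic treatment.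

The rule, applied to this pair, misses by 0.4 kcal/mol, within the 0.7 kcal/mol allowed; in electronic energy as in free energy, the lower reaction energy belongs to the methyl member.

How often such an estimate holds was counted on some computed cases of the class; for further cases it may hold less often.

With the geometries unchanged, a better level, ωB97M-V/def2-TZVP, gives electronic reaction energies of +26.3 kcal/mol for the difluoromethyl member and +25.1 kcal/mol for the methyl member. In free energy that makes +8.0 kcal/mol for the difluoromethyl member and +7.2 kcal/mol for the methyl member, which is uphill, not downhill.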